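Let us start with what is on the board. One partner is `C[C:6]#[N+:4][O-:9]` in both reactions; the other is `CC(=O)/[CH:2]=[CH:8]/C(F)(F)F` in the trifluoromethyl member and `CC(=O)/[CH:2]=[CH:8]/Cl` in the chloro member. In both alkenes C2 carries the acetyl group and C8 carries the group we change. That group stands directly on an atom that takes a new bond: C6-C8 forms at C8, and O9-C2 forms at C2. C2, O9, N4, C6 and C8 close a ring of five atoms.

What would we expect from the structures alone? The forecaster reasoned that the barrier should depend mainly on how strongly the alkene accepts electron density. It expected the acetyl group to make both alkenes electrophilic. It thought that the chlorine should push lone-pair density into the double bond and partly offset the acetyl group. The forecaster expected the trifluoromethyl group to withdraw by induction alone and to reinforce the acetyl group. It also thought that this larger group at C8 would hand back part of the electronic gain. The forecaster concluded that the electronic effect would outweigh this and that the trifluoromethyl member would have the lower barrier. It guessed a size for the gap as well.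

Barriers are counted from the separated molecules; unless something else is named they are given in electronic energy, in the gas phase, at ωB97M-V/def2-TZVP//B3LYP-D3(BJ)/def2-SVP. The blind forecast that the trifluoromethyl member would have the lower barrier holds: the barrier in electronic energy above the separated molecules at ωB97M-V/def2-TZVP//B3LYP-D3(BJ)/def2-SVP in the gas phase for the trifluoromethyl member, 7.3 kcal/mol, is lower than that for the chloro member, 10.9 kcal/mol. On the size of the gap, the blind forecast of 1.5 kcal/mol for the gap by which the trifluoromethyl member would lie below the other, both barriers taken in electronic energy above the separated molecules at ωB97M-V/def2-TZVP//B3LYP-D3(BJ)/def2-SVP in the gas phase, came out 2.1 kcal/mol too small. In the calculation, the barrier in electronic energy above the separated molecules at ωB97M-V/def2-TZVP//B3LYP-D3(BJ)/def2-SVP in the gas phase of the chloro member lies 3.6 kcal/mol above that of the trifluoromethyl member.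

Now we turn to the two transition states. The charges are IAO charges and the bond orders are of Wiberg's kind, in the IAO basis, at B3LYP-D3(BJ)/def2-SVP. Where do they stand on the path? The transition state is early in both members. The two members are about the same in the mean share of their change in bond order that the two forming bonds have made, the charge on C6 and the charge on O9, all at the transition state.

The group we changed stands on C8. The next atom to ask about is C8 itself. In the calculation, the charge on C8 at the transition state of the chloro member, -0.14 e, is more positive than that at the transition state of the trifluoromethyl member, -0.20 e. The other alkene carbon is C2, with the acetyl group. There we find a charge of -0.15 e on C2 at the transition state of the trifluoromethyl member beside a charge of -0.17 e on C2 at the transition state of the chloro member.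

How evenly do the two forming bonds change? The synchronicity at the transition state of the trifluoromethyl member, 0.83, is larger than that at the transition state of the chloro member, 0.77.

Where does the step end? We arrive at `CC(=O)[C@@H]1ON=C(C)[C@H]1C(F)(F)F` in one member and `CC(=O)[C@H]1ON=C(C)[C@@H]1Cl` in the other. The reaction energy in electronic energy between the separate, relaxed molecules of the two sides at ωB97M-V/def2-TZVP//B3LYP-D3(BJ)/def2-SVP in the gas phase for the trifluoromethyl member, -50.2 kcal/mol, is lower than that for the chloro member, -47.6 kcal/mol.

We finish back at the barriers. The barrier in electronic energy above the separated molecules at B3LYP-D3(BJ)/def2-SVP in the gas phase for the chloro member, 6.1 kcal/mol, is higher than that for the trifluoromethyl member, 2.2 kcal/mol.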